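The drawing comes first: `C[C:9](=[CH2:6])[C:1](F)=[CH2:4].Fc1ccccc1C[CH:3]=[O:5]>>C[C:9]1=[C:1](F)[CH2:4][C@H:3](Cc2ccccc2F)[O:5][CH2:6]1`. The partner reaction is `C[C:9](=[CH2:6])[C:1](F)=[CH2:4].FC[CH:3]=[O:5]>>C[C:9]1=[C:1](F)[CH2:4][C@H:3](CF)[O:5][CH2:6]1`. Both start from the same diene, `[CH2:6]=[C:9](C)[C:1](=[CH2:4])F`, with a fluorine on C1 and a methyl group on C9. Those two carbons sit in the middle of the diene, and its two methylene ends, C4 and C6, do the bonding. Across from it stands an aldehyde: `[O:5]=[CH:3]Cc1ccccc1F` in one member, `[O:5]=[CH:3]CF` in the other. Its carbonyl carbon is C3 and its oxygen is O5. As drawn, C4-C3 forms and C6-O5 forms. C3-O5, C1-C4 and C6-C9 drop to single bonds, and C1-C9 rises to a double bond. The product is a six-membered ring with one oxygen in it.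

The one change sits on the methylene bonded to C3. That carbon carries a 2-fluorophenyl group in the 2-fluorophenyl member and a fluorine atom in the fluoro member. So the change stands next to a reacting atom, and the diene stays as it is.

The forecaster reasoned that a fluorine on that methylene would pull electron density away from C3. It thought this pull would make C3 hungrier for the diene. The 2-fluorophenyl group was thought to be a weak pull at its distance. The forecaster expected the aryl ring to recover some energy through contact with the diene. The forecaster concluded that the fluoro member should have the lower barrier, and it guessed a size for the gap that allowed for this recovered energy.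

What follows is electronic energy at ωB97M-V/def2-TZVP on geometries from B3LYP-D3(BJ)/def2-SVP in the gas phase, with each barrier counted from the separated molecules, wherever nothing else is named. The blind forecast that the fluoro member would have the lower barrier holds: the barrier in electronic energy above the separated molecules at ωB97M-V/def2-TZVP//B3LYP-D3(BJ)/def2-SVP in the gas phase for the 2-fluorophenyl member, 24.5 kcal/mol, is higher than that for the fluoro member, 21.6 kcal/mol. On the size of the gap, the blind forecast of 1.5 kcal/mol for the gap by which the fluoro member would lie below the other, both barriers taken in electronic energy above the separated molecules at ωB97M-V/def2-TZVP//B3LYP-D3(BJ)/def2-SVP in the gas phase, came out 1.4 kcal/mol too small, which counts as a hit. As a single figure, the barrier in electronic energy above the separated molecules at ωB97M-V/def2-TZVP//B3LYP-D3(BJ)/def2-SVP in the gas phase of the 2-fluorophenyl member lies 2.9 kcal/mol above that of the fluoro member.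

The transition states come next. In each member the reacting atoms form a ring of six atoms. The bonds to ask about are C4-C3, at the carbonyl carbon, then C6-O5. By bond order is meant the Wiberg bond order in the IAO basis, by charge the IAO charge, at B3LYP-D3(BJ)/def2-SVP. Set the two new bonds against each other within each member. C4-C3 is further along than C6-O5 at the transition state of the fluoro member, and at the transition state of the 2-fluorophenyl member, C6-O5 is less advanced than C4-C3.

Now the pair side by side: the two members are about the same in the C4-C3 distance, the C6-O5 distance, the charge on C4, the charge on C6 and the charge on O5, all at the transition state. That list leaves out the carbonyl carbon, and the optimised structures have C3 with a charge of 0.16 e at the transition state of the fluoro member, beside C3 with a charge of 0.18 e at the transition state of the 2-fluorophenyl member. As for the position along the path, the transition state is central in both members.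

At the product end, the reaction energy in electronic energy between the separate, relaxed molecules of the two sides at ωB97M-V/def2-TZVP//B3LYP-D3(BJ)/def2-SVP in the gas phase for the fluoro member, -30.3 kcal/mol, and that for the 2-fluorophenyl member, -29.4 kcal/mol, are about the same. One last look at the barriers: the barrier in electronic energy above the separated molecules at B3LYP-D3(BJ)/def2-SVP in the gas phase for the fluoro member, 15.2 kcal/mol, is lower than that for the 2-fluorophenyl member, 18.5 kcal/mol.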